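`O=c1o[cH:5][cH:2][c:9](C(F)(F)F)[cH:7]1.[CH:6]#[CH:8]>>O=C1O[C@@H:5]2[CH:2]=[C:9](C(F)(F)F)[C@H:7]1[CH:6]=[CH:8]2`

`O=c1o[cH:5][cH:2][c:9](C(F)(F)F)[cH:7]1.CS[C:6]#[CH:8]>>CS[C:6]1=[CH:8][C@H:5]2OC(=O)[C@@H:7]1[C:9](C(F)(F)F)=[CH:2]2`

As drawn, from left to right, either reaction is a Diels-Alder reaction of a 2-pyrone with an alkyne.

One thing differs between these two drawings: C6 of the alkyne carries a hydrogen atom in the hydrogen member and a methylthio group, joined through its sulfur, in the methylthio member. The pyrone partner is identical in both. It is a six-membered ring of five carbons and one oxygen, with a carbonyl group on the carbon beside that oxygen. Going round from the ring oxygen, the other ring atoms are C5, C2, C9 and C7, and C7 closes back to the carbonyl carbon. C9 bears a trifluoromethyl group in both members. The alkyne of the hydrogen member is plain acetylene, with a hydrogen on each of C6 and C8; in the methylthio member C8 keeps its hydrogen.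

Two bonds form in both members, C7-C6 and C5-C8, and neither reaction breaks a bond outright. C7-C9 and C2-C5 drop to single bonds, C9-C2 rises to a double bond, and C6-C8 drops to a double bond. The methylthio group therefore sits directly on an atom that gains a bond, C6. Each product is a bridged lactone with C5 and C7 as bridgeheads, joined by three bridges of two atoms: the ring oxygen with the carbonyl carbon, C2 with C9, and C8 with C6. In the methylthio member's product the group stands on the alkene carbon C6, bonded to the bridgehead C7.

At 1.0 kcal/mol or less a gap counts as too close to call; a barrier means, for both members, the height above the separated molecules; every barrier below is computed at B3LYP-D3(BJ)/def2-SVP in the gas phase; one set of geometries, from B3LYP-D3(BJ)/def2-SVP, serves both kinds of energy, and the harmonic frequencies come from there too; the free energies are for 298.15 K, each molecule taken as an ideal gas at 1 atm; from two separated molecules a barrier in free energy also counts the free motion that is lost when the two move as one at the saddle point, which the electronic energy leaves out.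

In electronic energy the calculation gives 17.7 kcal/mol for the hydrogen member and 15.4 kcal/mol for the methylthio member; the gap is 2.3 kcal/mol, and the lower barrier is the methylthio member's.

In free energy the barrier is 28.9 kcal/mol for the hydrogen member and 27.6 kcal/mol for the methylthio member; between the two lies a gap of 1.3 kcal/mol, the methylthio member being the lower.

The hydrogen member's barrier moves by +11.2 kcal/mol from electronic energy to free energy, the methylthio member's by +12.2 kcal/mol: the gap (the methylthio member's barrier less the hydrogen member's) goes from -2.3 kcal/mol to -1.3 kcal/mol and so moves by 1.0 kcal/mol.

Over 533 counted pairs, made of 315 reactions of this class, by size, the median move is 13.3 kcal/mol for a barrier and 0.6 kcal/mol for a gap, and eight gaps of ten move by 1.9 kcal/mol or less; of the 344 pairs whose gap is called in electronic energy, the order is kept in free energy by 265, turned round by 4 and too close to call for 75; this pair is among those counted.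

Where a further pair of the class comes in, the gap in free energy is usually found within 1.9 kcal/mol of the gap in electronic energy; against a gap's 0.6 kcal/mol, a barrier's own median move is 13.3 kcal/mol: twice as much or more; what is counted is how the change of the kind of energy carries through a pair, not the error of the harmonic treatment.

Here the gap moves by 1.0 kcal/mol and so lies within the 1.9 kcal/mol that eight of ten keep; the methylthio member has the lower barrier in electronic energy and in free energy alike: the order holds.

How often such an estimate holds was counted on some computed cases of the class; for further cases it may hold less often.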